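Next to the reacting atoms of `CC[CH:1]=[C:8]=O.CC(C)(C)C=[C:4]=[O:7]>>CC[C@H:1]1[C:8](=O)[O:7]/[C:4]1=C/C(C)(C)C` sit an ethyl group and a tert-butyl group. As drawn, from left to right, this step is a [2+2] cycloaddition of two ketenes to a 4-alkylidene beta-lactone (the diketene type). In the ethyl ketene `CC[CH:1]=[C:8]=O`, the terminal carbon C1 bears the ethyl group and a hydrogen and is doubly bonded to the central carbon C8, which also holds an unlabelled oxygen by a double bond. In the tert-butyl ketene `CC(C)(C)C=[C:4]=[O:7]`, the central carbon C4 holds O7 by a double bond and is doubly bonded to an unlabelled terminal carbon, which bears the tert-butyl group and a hydrogen. The reacting atoms are thus C1 and C8 of the ethyl ketene, and C4 and O7 of the tert-butyl ketene. Two bonds form. The new bond C1-C4 links the terminal carbon of the ethyl ketene to the central carbon of its partner. The new bond C8-O7 links the central carbon of the ethyl ketene to the oxygen of its partner. C1-C8 drops to a single bond, and C4-O7 drops to a single bond. New in `CC[C@H:1]1[C:8](=O)[O:7]/[C:4]1=C/C(C)(C)C` is a four-membered ring of C1, C8, O7 and C4, with O7 as the ring oxygen. C1 is now a stereocentre bearing the ethyl group and a hydrogen, C8 keeps its unlabelled oxygen as a carbonyl group, and C4 bears an exocyclic double bond to the carbon with the tert-butyl group, drawn with a defined configuration.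

Electronic energies in the gas phase, barriers from the separated molecules; both levels on geometries from B3LYP-D3(BJ)/def2-SVP. This step's barrier is 29.4 kcal/mol at B3LYP/def2-SVP and 21.9 kcal/mol at B3LYP-D3(BJ)/def2-SVP: it moves by -7.5 kcal/mol. That move has a median of -6.1 kcal/mol in its class (266 steps computed alike) and runs from -7.6 kcal/mol to -4.8 kcal/mol in eight of ten: this step lies inside that span. A next step of this class computed alike: its barrier at B3LYP/def2-SVP plus the class's median, give or take 1.5 kcal/mol, is what to expect at B3LYP-D3(BJ)/def2-SVP: it held in eight of ten or more of these steps. This step's own sum, 23.3 kcal/mol, misses its barrier at B3LYP-D3(BJ)/def2-SVP by 1.4 kcal/mol: within the allowance.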